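`CCOc1cccc([C:7]#[N+:5][S-:9])c1.Cl[C:3]#[CH:6]>>CCOc1cccc(-[c:7]2[n:5][s:9][cH:6][c:3]2Cl)c1`

`COCc1cccc([C:7]#[N+:5][S-:9])c1.Cl[C:3]#[CH:6]>>COCc1cccc(-[c:7]2[n:5][s:9][cH:6][c:3]2Cl)c1`

Read from left to right, both reactions drawn here are of one class: each is a 1,3-dipolar cycloaddition of a nitrile sulfide to an alkyne.

Both reactions use the same alkyne, chloroacetylene, with chlorine on C3 and hydrogen on C6. Both also use the same working end on the other partner: a chain of carbon, nitrogen and sulfur, C7, N5 and S9, with C7 triply bonded to N5, a plus charge on N5 and a minus charge on S9. This chain hangs by C7 from a benzene ring. Two bonds form, C7-C3 and S9-C6, and they close a five-membered ring made of C7, N5, S9, C6 and C3. No bond breaks in the drawing, and no atom leaves. C7-N5 and C3-C6, each drawn triple in the reactants, stay in place as bonds of the new ring, and the two formal charges are gone in the product.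

The one change sits on the benzene ring. The ethoxy member has an ethyl group joined through oxygen straight to the ring. The methoxymethyl member has a methylene on the ring, then oxygen, then a methyl group. In each member this group stands meta to the ring carbon that holds C7, two ring bonds away from that carbon, so it is on no reacting atom and on no atom next to one. Each product is an isothiazole with chlorine on C3, hydrogen on C6 and the substituted benzene ring on C7.

All barriers here are electronic energies in the gas phase; the two barriers have the same kind of zero: the separated molecules; a gap is called only where it is larger than 1.0 kcal/mol; each structure is the one optimised at B3LYP-D3(BJ)/def2-SVP, whatever the level of its energy.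

The ethoxy member comes to a barrier of 17.5 kcal/mol at B3LYP/def2-SVP, the methoxymethyl member to one of 16.2 kcal/mol: the methoxymethyl member has the lower barrier, by 1.3 kcal/mol.

For the ethoxy member the barrier at B3LYP-D3(BJ)/def2-SVP is 8.3 kcal/mol, for the methoxymethyl member it is 7.7 kcal/mol; the gap, 0.6 kcal/mol, is too close to call.

The change from B3LYP/def2-SVP to B3LYP-D3(BJ)/def2-SVP moves the ethoxy member's barrier by -9.2 kcal/mol and the methoxymethyl member's by -8.5 kcal/mol; the methoxymethyl member's barrier less the ethoxy member's makes a gap of -1.3 kcal/mol before the change and of -0.6 kcal/mol after, a move of 0.7 kcal/mol.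

Over 312 counted pairs, made of 247 reactions of this class, by size, the median move is 7.7 kcal/mol for a barrier and 0.3 kcal/mol for a gap, and eight gaps of ten move by 0.8 kcal/mol or less; the order that is called at B3LYP/def2-SVP, in 111 pairs, stands at B3LYP-D3(BJ)/def2-SVP in 79, is turned round in 5 and is too close to call in 27; the count takes in this pair too.

When a further pair of the class is taken up, carry the gap over from B3LYP/def2-SVP to B3LYP-D3(BJ)/def2-SVP unchanged and allow 0.8 kcal/mol, which covers eight cases of ten; a barrier by itself moves by 7.7 kcal/mol in the median, at least twice as far as a gap (0.3 kcal/mol); the 0.8 kcal/mol comes from the spread of the gaps' moves and says nothing of the error of either level.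

The gap of this pair moves by 0.7 kcal/mol, which lies within the 0.8 kcal/mol that covers eight cases of ten; the order of the two is called at B3LYP/def2-SVP and too close to call at B3LYP-D3(BJ)/def2-SVP.

How often such an estimate holds was counted on some computed cases of the class; for further cases it may hold less often.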